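`C/[N:8]=[C:7](\C(F)(F)F)[N:4]=[N+:3]=[N-:5]>>C[n:8]1[c:7](C(F)(F)F)[n:4][n:3][n:5]1`

`C/[N:8]=[C:7](\c1cccc([N+](=O)[O-])c1)[N:4]=[N+:3]=[N-:5]>>C[n:8]1[c:7](-c2cccc([N+](=O)[O-])c2)[n:4][n:3][n:5]1`

Taken from left to right as drawn, the one reaction is an azide-tetrazole ring closure and so is the other.

Both reactions have the same working parts. A methyl group sits on N8, N8 is double-bonded to C7, and C7 carries an azide chain that runs from N4 through N3 to N5, with N5 at the free end. Each left-hand side is one open-chain molecule, and its azide chain has a plus charge drawn on N3 and a minus charge on N5. Each right-hand side is again one molecule, a tetrazole: a five-membered ring of N8, C7, N4, N3 and N5, in that order, with no formal charge drawn on any of those five atoms.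

The right-hand side has one bond that the left-hand side lacks: N8-N5 forms, and it closes the ring. Every atom on the left-hand side is there on the right-hand side, and no two atoms joined on the left come apart. In the open chain, N8-C7 is a double bond and C7-N4 a single bond; on the right-hand side both are ring bonds, and so is N3-N5.

The one change between the two reactions is the group on C7: the trifluoromethyl member has a trifluoromethyl group there, the 3-nitrophenyl member a 3-nitrophenyl group. On the left-hand side this group sits directly on C7, an atom whose bonds change, and on the right-hand side it sits on that same atom, the one carbon of the ring. In the 3-nitrophenyl member, the nitro group itself is further off, at the third position of the phenyl ring, counted from the carbon attached to C7.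

Lower means more negative or less positive, and a lower member is named only where the two differ by more than 1.0 kcal/mol; a reaction energy is, for both members, the difference between the reactant and the product, each at its lowest located minimum, left-hand side subtracted from right-hand side; what is compared throughout is the electronic reaction energy at B3LYP-D3(BJ)/def2-SVP; structures are not part of the comparison: reactants and products are the gas-phase ones in both media.

For the reaction energy in the gas phase the calculation returns -15.4 kcal/mol for the trifluoromethyl member and -18.1 kcal/mol for the 3-nitrophenyl member; the difference comes to 2.7 kcal/mol, and the lower value belongs to the 3-nitrophenyl member.

In a conductor-like polarizable continuum model of acetonitrile the trifluoromethyl member shows a reaction energy of -20.7 kcal/mol, the 3-nitrophenyl member one of -23.6 kcal/mol; the 3-nitrophenyl member's reaction energy is the lower of the two, by 2.9 kcal/mol.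

The difference, the 3-nitrophenyl member's reaction energy less the trifluoromethyl member's, is what a formal exchange would cost or give: the 3-nitrophenyl member's reaction forwards together with the trifluoromethyl member's backwards.

The shifts from the gas phase to the conductor-like model of acetonitrile are -5.3 kcal/mol (the trifluoromethyl member) and -5.5 kcal/mol (the 3-nitrophenyl member); the difference reads -2.7 kcal/mol in the gas phase and -2.9 kcal/mol in the conductor-like model of acetonitrile and so changes by 0.2 kcal/mol.

From 176 reactions of this class 217 pairs were formed and counted: the median sizes are 5.8 kcal/mol for the shift of a reaction energy and 0.4 kcal/mol for the change of a difference; in eight pairs out of ten the change stays at 0.7 kcal/mol or less; of 57 pairs with a lower member in the gas phase, that member is still the lower in the conductor-like model of acetonitrile in 43, the other one in none, and the call is too close in 14; this pair was itself counted.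

On a further pair from this class, take the difference in the conductor-like model of acetonitrile to be its value in the gas phase: within 0.7 kcal/mol of that value eight times out of ten; of the 57 ranked pairs the ranking survives in 43; the 0.4 kcal/mol of a difference compares with 5.8 kcal/mol for a reaction energy on its own: at least double; the accuracy of the continuum model is not what these counts test.

This pair: a change of 0.2 kcal/mol in the difference, within the 0.7 kcal/mol that covers eight pairs in ten; the ranking is the same both times: the 3-nitrophenyl member lies lower in the gas phase and in the conductor-like model of acetonitrile.

How often such an estimate holds was counted on some computed cases of the class; for further cases it may hold less often.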